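`COC(=O)CC[C@@:7]1([N:2](C)C)[N:5]=[N:3]1`

Groups first: the reacting carbon C7 carries a dimethylamino group, attached through N2, and a chain of two methylene units that ends in a methyl ester; it bears no hydrogen. The carbonyl carbon of that ester stands three bonds from C7. The step as drawn: `COC(=O)CC[C@@:7]1([N:2](C)C)[N:5]=[N:3]1>>COC(=O)CC[C:7][N:2](C)C.[N:5]#[N:3]`. As drawn, from left to right, this step is a loss of dinitrogen from a diazirine to a carbene. The left side is one molecule, `COC(=O)CC[C:7]1([N:2](C)C)[N:5]=[N:3]1`, with a three-membered ring made of C7, N5 and N3. That ring is the diazirine of the step, and C7 is its one carbon. N5 and N3 carry no substituents: each is bonded to C7 and to the other nitrogen. The right side is two molecules. One is the carbene `COC(=O)CC[C:7][N:2](C)C`, an open chain in which C7 is the carbene carbon. The other is dinitrogen, `[N:5]#[N:3]`, built from N5 and N3. As drawn, no pair of atoms on the product side is newly bonded. Two bonds break, C7-N5 and C7-N3, and with them the ring is gone. N5-N3, a double bond in the ring, rises to a triple bond in dinitrogen. The class is one in which one molecule becomes two; both reaction energies are differences between the separate, relaxed molecules of the two sides, product side less reactant side; energies, geometries and harmonic frequencies alike come from B3LYP-D3(BJ)/def2-SVP, gas phase. The electronic reaction energy of this step, -13.6 kcal/mol, becomes -16.5 kcal/mol with zero-point energy: the correction amounts to -2.9 kcal/mol. Every vibration keeps some energy even at absolute zero, its zero-point energy; where one molecule splits, some of its vibrations turn into translation and rotation of the two parts, which takes from the product side's zero-point energy. Class aside, over 8,144 computed steps in which one molecule becomes two, none larger than 24 non-hydrogen atoms, the correction has a median of -3.8 kcal/mol, and four in five lie between -5.0 kcal/mol and -2.4 kcal/mol; so a step of no known class is estimated by its electronic reaction energy less 3.8 kcal/mol, with 1.4 kcal/mol as the margin. Among 107 counted steps of this class the median correction is -4.1 kcal/mol; -4.4 kcal/mol to -3.2 kcal/mol holds four in five; this step's own correction lies over that range. On a further step of the class the estimate of the reaction energy with zero-point energy is its electronic reaction energy less 4.1 kcal/mol, give or take 0.9 kcal/mol, that range's farthest reach from its median; the two margins come from how far the corrections scatter; the error of the level itself is in neither. For this step the count of molecules alone leads to -17.4 kcal/mol, the calculation to -16.5 kcal/mol: a gap of 0.9 kcal/mol, inside the count's margin of 1.4 kcal/mol. Worked with the class's median, -13.6 kcal/mol less 4.1 kcal/mol comes to -17.7 kcal/mol, 1.2 kcal/mol from the computed -16.5 kcal/mol, outside the class's margin of 0.9 kcal/mol; on this step the rule by the count of molecules is the closer of the two. This step's electronic reaction energy is better taken from ωB97M-V/def2-TZVP, which on the same geometries gives -20.5 kcal/mol.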